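`O=C[C:9](=[CH2:2])[CH2:7][CH2:1][C:3](C=O)=[CH2:5]`

I start with the bonds. C2-C5 forms. C7-C1 breaks. Those are the one bond made and the one bond lost.

Let me write the molecule down with its labels: `O=C[C:9](=[CH2:2])[CH2:7][CH2:1][C:3](C=O)=[CH2:5]`. I read it atom by atom. C9 bears an aldehyde group and a double bond to the methylene C2. C9 is also joined to C7, C7 to C1, and C1 to C3. C3 bears the other aldehyde group and a double bond to the methylene C5. So I have a chain running C2, C9, C7, C1, C3, C5, with a double bond at each end and a single bond in the middle.

Now the product: `O=C[C:9]([CH2:2][CH2:5][C:3](C=O)=[CH2:1])=[CH2:7]`. Here C2 is joined to C5, and the link in the middle is gone. C9-C7 rises to a double bond. C1-C3 rises to a double bond. C2-C9 drops to a single bond. C3-C5 drops to a single bond. I strip the labels and compare: `C=C(C=O)CCC(=C)C=O` on one side, `C=C(C=O)CCC(=C)C=O` on the other. The same molecule comes back, with its atoms in exchanged roles.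

The reacting atoms form a ring of six atoms at the transition state, and the calculation finds it as a chair.

What is open? Where on the path does the transition state lie? Do C2-C5 and C7-C1 change together or one after the other? How high is the barrier?

I need two conventions. On energies: unless something else is named, an energy here is an electronic energy at B3LYP-D3(BJ)/def2-SVP in the gas phase, and a barrier is counted from the minimum at the reactant end of the path. On bonds: by bond order is meant the Wiberg bond order in the IAO basis.

I walk along the path from the reactant end. I stop in the middle of the stretch and look at the two ends of the chain and at the link in the middle. What do the two lengths show there? In the calculation, 50% into the stretch of the path in which the bonds change, the electronic energy at B3LYP-D3(BJ)/def2-SVP in the gas phase stands at 24.8 kcal/mol above the minimum at the reactant end of the path; C2-C5 is 1.74 Å long (bond order 0.72), C7-C1 is 1.71 Å long (0.75).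

I note the two lengths and the two bond orders side by side and move on. The next thing to ask is where the top is. The computed path says that the transition state lies at 59% of the stretch of the path in which the bonds change.

That settles the place. Now the height. The path's own summit gives a barrier of 25.3 kcal/mol in electronic energy above the minimum at the reactant end of the path at B3LYP-D3(BJ)/def2-SVP in the gas phase. Single points on the same geometries give a barrier of 31.8 kcal/mol in electronic energy above the minimum at the reactant end of the path at ωB97M-V/def2-TZVP//B3LYP-D3(BJ)/def2-SVP in the gas phase.

I go on past the top toward the product end. There I look at the same two pairs of atoms again, and at the energy. The picture: 99% into the stretch of the path in which the bonds change, the electronic energy at B3LYP-D3(BJ)/def2-SVP in the gas phase stands at 13.8 kcal/mol above the minimum at the reactant end of the path; C2-C5 is 1.58 Å long (bond order 0.94), C7-C1 is 2.59 Å long (0.08).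

One question is left, the sequence of the two bonds. As for that, along the path C7-C1 lags behind C2-C5.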